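Which bonds have to be made and broken in `C/[N:1]=[CH:5]/[CH:2]=[C:6](/Oc1ccccc1)[CH3:4]>>C[NH:1]/[CH:5]=[CH:2]\[C:6](Oc1ccccc1)=[CH2:4]`? H4-N1 forms and H4-C4 breaks. As drawn, from left to right, this step is a [1,5] sigmatropic shift of hydrogen from a methyl group, cis to the imine carbon and facing the lone pair of nitrogen, to the nitrogen of a 1-azadiene, giving a dienamine. What is the reactant? Read it from the left. A methyl group stands on N1, and N1 is joined to C5 by a double bond. C5 carries one hydrogen and a single bond to C2. C2 carries one hydrogen and a double bond to C6. What does C6 bear besides? Two groups: a phenoxy group, bound through its oxygen, and the methyl carbon C4, which holds H4 and two other hydrogens. Count the atoms along the chain from C4 to N1: C4, C6, C2, C5, N1, five in all. What has to change in that chain? C5-N1 drops to a single bond, and C2-C5 rises to a double bond. C6-C2 drops to a single bond, and C4-C6 rises to a double bond. What is new in the product? It has an N-H bond at N1, which now bears the former H4, its methyl group and C5, and C4 is a terminal methylene carbon with two hydrogens.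

Harmonic frequencies, geometries and energies all come from B3LYP-D3(BJ)/def2-SVP; an ideal gas, 1 atm, 298.15 K; both barriers are heights above the reactant at its lowest located minimum; throughout this class one molecule passes through the saddle point. A Gibbs free energy of activation adds to the electronic barrier the changes in zero-point energy, thermal enthalpy and, times minus the temperature, entropy. The correction of -2.0 kcal/mol carries this step's electronic barrier, 25.0 kcal/mol, to the barrier in free energy, 23.0 kcal/mol. Counted over 193 of the class's steps, the correction has a median of -1.8 kcal/mol; the middle four fifths reach from -2.2 kcal/mol to -1.2 kcal/mol; the step told here lies inside that range. With 1.8 kcal/mol taken off, the electronic barrier met the barrier in free energy within 0.6 kcal/mol in at least four of five counted steps; the same serves for a further step of the class. 25.0 kcal/mol less 1.8 kcal/mol leaves 23.2 kcal/mol; computed: 23.0 kcal/mol; the gap, 0.2 kcal/mol, lies inside the margin.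

How often such an estimate holds was counted on some computed cases of the class; for further cases it may hold less often.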